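A: Look at the drawn step first: `C1CCCN(Cc2c3c(n(C[C:2]#[CH:4])c2)cccc3)C1.[N:9](=[N+:7]=[N-:1])c1ccc(cc1)OC>>c1cc2c(CN3CCCCC3)cn(C[c:2]3[n:1][n:7][n:9](-c4ccc(OC)cc4)[cH:4]3)c2cc1`.

B: What do you read on the left?

A: Two molecules. The substrate has a carbon-carbon triple bond between C2 and C4. C2 carries the methylene group, and C4 carries a hydrogen. In the anisyl azide, N9 sits on the ring with the methoxy group, N7 is the central nitrogen and N1 is the terminal one.

B: And on the right?

A: One molecule with a new ring. C4-N9 and C2-N1 are new bonds there, and N7 stays bonded to N1 and N9. Read left to right, the step is a cycloaddition of an azide to a terminal alkyne that gives the 1,4-triazole.

B: What would somebody reason from these drawings?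

A: The forecaster was shown the structures, the bonds that change, the method and the questions, but no number. The forecaster reasoned that the azide and the alkyne would both have to bend away from linear. It thought that this bending cost would carry the barrier.

B: Did the substituents count for anything in that estimate?

A: The forecaster judged the alkyne to be unactivated. It thought that the methoxy group would have little effect on such an alkyne. The forecaster reasoned that the remote side chain should take no direct part.

B: And the forming bonds, how would they compare?

A: The forecaster reasoned that the terminal nitrogen N1 would bend in readily. It expected C2-N1 to be the shorter forming bond and C4-N9 the longer one. The forecaster thought that the aryl ring on N9 would hold that nitrogen back. It assumed that the substituent on C2 and the open terminal C4 would reduce that difference without reversing it.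

B: Then bring in the calculation. What stands behind its numbers?

A: Energies and structures were computed with a neural network potential, OrbMol v2. The potential aims to copy ωB97M-V with def2-TZVPD. A small network trained on like steps at the potential's target DFT level corrected both geometries and energies. Values are gas-phase electronic energy, counted from the separate molecules.

B: How high is the step?

A: The calculation arrives at an activation barrier of 18.7 kcal/mol. The blind forecast of 17.0 kcal/mol for the barrier proved 1.7 kcal/mol too low. The barrier rests on a single starting conformer.

B: And the balance between the two sides of the drawing?

A: For that comparison there is an energy change of -77.1 kcal/mol, between the separate, relaxed molecules of the two sides.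

B: What do the bonds look like at the saddle point?

A: GFN2-xTB gave charges and Wiberg bond orders. The new bonds appear as C4-N9 with a bond order of 0.26 in the transition state and C2-N1 with a bond order of 0.27.

B: And the bonds of the alkyne and the azide?

A: Those appear as C4-C2 with a bond order of 2.58 and N7-N1 with a bond order of 2.09.

B: Give me the lengths of the new bonds in the ring as drawn.

A: The ring has C4-N9 of length 1.35 Å at the end of the path and C2-N1 measuring 1.36 Å at the end of the path.

B: And at the transition state, one bond at a time?

A: The computed structure has C4-N9 of length 2.12 Å in the transition state. The forecast of 2.20 Å for C4-N9 came out 0.08 Å too long.

B: Its partner?

A: The same structure has C2-N1 measuring 2.15 Å at the saddle. The guess of 2.10 Å for C2-N1 came out 0.05 Å too short.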